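How far along its path does the saddle point lie when this molecule comes apart, `Clc1cccc(-[c:3]2[n:4][n:1][n:9](-c3ccccc3)[n:7]2)c1>>Clc1cccc([C:3]#[N+:7][N-:9]c2ccccc2)c1.[N:4]#[N:1]`, and does this step go with others of its class?

Two bonds have to be broken, C3-N4 and N9-N1, and the drawing shows no new bond between atoms that were apart. Two other bonds stay in place and change their order, C3-N7 and N1-N4.

The step drawn here, read from left to right, is a loss of dinitrogen from a 2,5-disubstituted tetrazole to a nitrile imine.

Let us walk round the ring of the reactant, atom by atom. It has five members: one carbon, C3, and four nitrogens, N4, N1, N9 and N7, joined in that order, with the link from N7 back to C3 closing the ring. C3 stands between N4 and N7 and carries an aryl group, a phenyl ring with a chlorine atom meta to the link. N9 stands between N1 and N7 and carries a plain phenyl group. N1, N4 and N7 carry no substituent, and the reactant as drawn has no formal charges.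

Now cut C3-N4 and N9-N1, and the ring falls into two parts. One part is N4 and N1 alone, still joined to each other, and it leaves as dinitrogen, `[N:4]#[N:1]`, drawn with a triple bond between N1 and N4. The other part is a chain of three atoms, C3, N7 and N9, with an aryl group at each end: `Clc1cccc([C:3]#[N+:7][N-:9]c2ccccc2)c1`. In that product C3-N7 is drawn as a triple bond, N7 bears a formal positive charge and N9 a formal negative charge. One molecule goes in and two come out. No bond to the phenyl group, to the chlorinated ring or to the chlorine atom is on the list of changes, so both groups simply ride along on C3 and N9.

What remains to ask is how far the two breaking bonds have come at the saddle point, and where that places this step among the others of its class.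

How far a bond has come means the share that it has made of its change in Wiberg bond order between the path's two ends; energies are electronic, at B3LYP-D3(BJ)/def2-SVP, in the gas phase, counted from the minimum at the reactant end of the path. The step has a barrier of 39.1 kcal/mol and a reaction energy of +19.0 kcal/mol. At the saddle point C3-N4 measures 1.80 Å (bond order 0.51) and N9-N1 measures 2.23 Å (bond order 0.28). There the two breaking bonds have come 70% of their way on the mean; in its class, 74 steps computed alike, the median is 68% and eight of ten lie between 67% and 71%: this step lies at the upper edge of that span, within a point of its end. These steps split at their median reaction energy, +20.4 kcal/mol: the less uphill half has its saddle points at a median of 68%, the other half at 69%: within a point of each other: in this class the two halves do not part; this step is of the less uphill half. Taken class by class, 87 classes computed alike: the classes' saddle points lie at a median of 27% in the third with the most downhill median reaction energies (-107.9 kcal/mol to -31.5 kcal/mol), 39% in the middle third, 51% in the third at the uphill end (-9.5 kcal/mol to +39.7 kcal/mol); this step's class, at +20.4 kcal/mol, belongs to the last third; for related steps textbooks know this direction, the more downhill the earlier the saddle point, as the Hammond postulate. In this step's class the bonds have come within 3 points of the class's median in eight of ten or more of the steps: so much to allow for on a next step of the class.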